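Faced with `[CH2:7]=[O+:8][O-:2].c1coc([CH:4]=[CH2:1])c1>>c1coc([C@H:4]2[O:2][O:8][CH2:7][CH2:1]2)c1`, the forecaster thought of a strongly polarized and highly reactive molecule on the left. As drawn, from left to right, this step is a 1,3-dipolar cycloaddition of a carbonyl oxide to an alkene. Partner A is `[CH2:7]=[O+:8][O-:2]`, which bears O2, C7 and O8, and partner B is `[CH2:1]=[CH:4]c1ccco1`, which bears C1 and C4.

What has to be known about each reacting end? The forecaster reasoned that C7 should be the electrophilic end of partner A and O2 its nucleophilic end. It reasoned that the furan ring should push electron density into the vinyl group, with C1 the main donor site and C4 able to carry positive charge. The forecaster concluded that these polarities should match. It pictured C7 reaching toward C1 with O2 trailing on its way to C4. What would that mean for the distances? The forecaster expected C7-C1 to be much shorter than O2-C4 at the transition state. Where on the path should that point lie? An early transition state was expected, with long forming bonds and slight distortion of either partner. And how high should it stand? The forecaster judged that the electronic part of the barrier should be very small. It reasoned that the free-energy cost would come mainly from the lost translational and rotational freedom of two molecules brought together.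

Each of these claims needs its own number, and the distances come first. How far apart are the carbon atoms at the saddle point? The optimised structure has C7-C1 measuring 2.47 Å at the transition state. The forecast of 2.15 Å for C7-C1 is 0.32 Å shorter than the calculated value. And on the oxygen side? The same geometry shows O2-C4 measuring 2.59 Å. The forecast of 2.45 Å for O2-C4 is 0.14 Å shorter than the calculated value and counts as a hit. What do the finished bonds measure, for scale? The product has C7-C1 measuring 1.54 Å at the product end of the path and O2-C4 measuring 1.44 Å.

A distance alone does not say how much bonding exists, so a second measure is needed. By bond order is meant the Wiberg bond order in the IAO basis, by charge the IAO charge, at B3LYP-D3(BJ)/def2-SVP. C7-C1 has covered 19% of the way to its product bond order at the transition state, and O2-C4 has covered 11% of the way to its product bond order. On average the two forming bonds stand at 15% of their change in bond order. The pair of new bonds has a synchronicity of 0.74 at the transition state. The two double bonds as drawn stand with a bond order of 1.45 for C7-O8 at the transition state and a bond order of 1.68 for C1-C4. The blind forecast that the transition state would be early holds: the saddle point is early.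

Has charge moved between the molecules by then? Partner B has given up 0.07 e of charge at the transition state, and partner A has taken up 0.07 e of charge at the transition state. Which orbital pairing offers the narrower gap? The gap from the HOMO of partner A to the LUMO of partner B at B3LYP-D3(BJ)/def2-SVP, 5.8 eV, is larger than the gap from the HOMO of partner B to the LUMO of partner A at B3LYP-D3(BJ)/def2-SVP, 3.3 eV.

The energies remain to be asked about. The level is ωB97M-V/def2-TZVP//B3LYP-D3(BJ)/def2-SVP in the gas phase and the energies are given in free energy (harmonic, 1 atm), unless something else is named; a barrier is counted from the separated molecules. Across the whole step the calculation arrives at a reaction energy in free energy (harmonic, 1 atm) between the separate, relaxed molecules of the two sides at ωB97M-V/def2-TZVP//B3LYP-D3(BJ)/def2-SVP in the gas phase that comes to -50.8 kcal/mol. The climb to the saddle point comes out as a 9.3 kcal/mol barrier in free energy (harmonic, 1 atm) above the separated molecules at ωB97M-V/def2-TZVP//B3LYP-D3(BJ)/def2-SVP in the gas phase. The blind forecast of 8.0 kcal/mol for the barrier in free energy (harmonic, 1 atm) above the separated molecules at ωB97M-V/def2-TZVP//B3LYP-D3(BJ)/def2-SVP in the gas phase lies 1.3 kcal/mol under the calculated value and counts as a hit.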